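Look at the groups around the reacting atoms in this reaction: `CC[S+:6]([CH2:5][CH3:9])[CH-:2]C(C)(C)C>>[CH2:9]=[CH2:5].CC[S:6][CH2:2]C(C)(C)C`. The step drawn here, read from left to right, is an alpha',beta elimination of a free sulfonium ylide over five centres, the ylide carbon taking the beta hydrogen, giving an alkene and a sulfide. What sits on S6 in the ylide? Three carbons: an ethyl group, a second ethyl group made up of C5 and C9, and C2. S6 carries the formal positive charge, and C2 beside it carries the formal negative charge. C2 bears one hydrogen and a tert-butyl group. C5 is the methylene carbon on sulfur, and C9, the methyl carbon next to it, has H9 among its three hydrogens. Which bonds change? You can read them from the labels: the H9-C2 bond forms, while the H9-C9 bond and the C5-S6 bond break. C9-C5 rises to a double bond. And what is new in the products? One is ethene, `[CH2:9]=[CH2:5]`, made up of C5 and C9. The other is the neutral sulfide `CC[S:6][CH2:2]C(C)(C)C`, in which C2 is a methylene carbon bearing the former H9 and S6 carries no formal charge. One level throughout, B3LYP-D3(BJ)/def2-SVP, gas phase, geometries and harmonic frequencies included; in this class one molecule passes through the saddle point; each barrier is taken from the reactant at its lowest located minimum. Vibrations keep half a quantum each even at absolute zero: the zero-point energy; its change on the way to the saddle point goes into the barrier. -2.1 kcal/mol: that is the correction of this step, whose barrier is 8.9 kcal/mol in electronic energy and 6.8 kcal/mol with zero-point energy. The corrections of 62 counted steps of the class have a median of -2.2 kcal/mol; four fifths lie from -2.4 kcal/mol to -1.9 kcal/mol; the step told here lies inside that range. An estimate for a further step of the class: its electronic barrier with 2.2 kcal/mol taken off, give or take 0.3 kcal/mol; at least four counted steps in five bear that out. Tried on this step: 8.9 kcal/mol with 2.2 kcal/mol taken off comes to 6.7 kcal/mol; the calculation gives 6.8 kcal/mol: 0.1 kcal/mol off, inside the margin. With the geometries unchanged, a better level, ωB97M-V/def2-TZVP, gives this step an electronic barrier of 17.1 kcal/mol.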